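Let us start with what the forecaster could see, and what it could not: it had the structures and the bonds that change, and it had no number from the calculation. We put the step on the board as `COC(OC)[C:3](=[O:9])[CH:5]=[C:7]=[O:4].[CH2:10]=[O:1]>>COC(OC)[C:3]1=[CH:5][C:7](=[O:4])[O:1][CH2:10][O:9]1`. As drawn, from left to right, this step is a [4+2] cycloaddition of an alpha-oxoketene with a carbonyl compound to a 1,3-dioxin-4-one. Partner A is `COC(OC)[C:3](=[O:9])[CH:5]=[C:7]=[O:4]`, which bears C3, O4, C5, C7 and O9, and partner B is `[CH2:10]=[O:1]`, which bears O1 and C10.

Let us read the drawing slowly, atom by atom. Two bonds form, O9-C10 and C7-O1. C3-C5 rises to a double bond, and C5-C7 drops to a single bond. O9-C3 and C10-O1 each drop to a single bond as well. The product carries a six-membered ring with two oxygens in it, and the dimethoxymethyl group stays outside that ring.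

Now we follow the forecaster through this drawing. The forecaster reasoned that C7 would be strongly electrophilic because of its two cumulated double bonds. The forecaster expected O1 to be a nucleophilic partner for that carbon. It reasoned that the C7-O1 contact should be the more advanced one at the transition state. It expected the O9-C10 contact to lag behind. The forecaster expected a strongly exothermic step, so the transition state should come early with both forming bonds still long. It expected a low electronic barrier. The forecaster reasoned that the entropy lost in bringing two molecules together would add a penalty to the free energy.

With that on the left of the board, we open the calculation and take one item at a time. We begin with the separated partners and their frontier orbitals, where the gap from the HOMO of partner A to the LUMO of partner B at B3LYP-D3(BJ)/def2-SVP, 5.7 eV, and the gap from the HOMO of partner B to the LUMO of partner A at B3LYP-D3(BJ)/def2-SVP, 5.8 eV, are about the same.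

Next we bring the partners to the saddle point, a structure with a single imaginary frequency of 186i cm-1. We measure the contact between the carbonyl oxygen of partner A and the carbon of partner B, and the structure has O9-C10 measuring 2.14 Å at the transition state. The forecast of 2.15 Å for O9-C10 came out 0.01 Å too long, which counts as a hit. At the second forming bond the optimised geometry has C7-O1 measuring 2.13 Å. The forecast of 1.95 Å for C7-O1 came out 0.18 Å too short. For scale, we write beside these two contacts O9-C10 measuring 1.42 Å at the product end of the path and C7-O1 measuring 1.39 Å.

Now the energies, and we should agree on how we count them. Energies are given in free energy (low modes after Grimme, 1 M) at PBE0-D3(BJ)/def2-SVP//B3LYP-D3(BJ)/def2-SVP in the gas phase, unless something else is named, and a barrier is counted from the separated molecules. For the step as a whole, the calculation has a -24.1 kcal/mol reaction energy in free energy (low modes after Grimme, 1 M) between the separate, relaxed molecules of the two sides at PBE0-D3(BJ)/def2-SVP//B3LYP-D3(BJ)/def2-SVP in the gas phase. The climb to the saddle point comes to a barrier of 11.3 kcal/mol in free energy (low modes after Grimme, 1 M) above the separated molecules at PBE0-D3(BJ)/def2-SVP//B3LYP-D3(BJ)/def2-SVP in the gas phase. The blind forecast of 19.0 kcal/mol for the barrier in free energy (low modes after Grimme, 1 M) above the separated molecules at PBE0-D3(BJ)/def2-SVP//B3LYP-D3(BJ)/def2-SVP in the gas phase came out 7.7 kcal/mol too high.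

We can pull the saddle point apart into its two pieces of structure and ask what each partner pays. The electronic distortion energy of partner B at B3LYP-D3(BJ)/def2-SVP in the gas phase, 1.6 kcal/mol, is smaller than that of partner A, 12.6 kcal/mol. Against these costs stands an electronic interaction energy of -14.6 kcal/mol between the two distorted partners at the transition state at B3LYP-D3(BJ)/def2-SVP in the gas phase.

That leaves the bonds themselves, so we need one more convention on the board. By bond order is meant the Wiberg bond order in the IAO basis, by charge the IAO charge, at B3LYP-D3(BJ)/def2-SVP. The bond order of O9-C10 at the transition state, 0.20, and that of C7-O1, 0.18, are about the same. Along the carbon chain of partner A we find a C3-C5 bond order of 1.21 at the transition state and a C5-C7 bond order of 1.46. The three carbon-oxygen bonds already present come in at an O9-C3 bond order of 1.64, a C10-O1 bond order of 1.74 and a C7-O4 bond order of 2.08. Along the path the bonds change in one stage, and the calculation assigns a synchronicity of 0.99 at the transition state. Finally we ask where on the path this structure stands. On average the two forming bonds stand at 18% of their change in bond order at the transition state. The blind forecast that the transition state would be early holds: this is an early transition state. For steps of this kind the more reliable ωB97M-V/def2-TZVP puts the reaction energy about 8 kcal/mol higher than PBE0-D3(BJ)/def2-SVP does, which would make it about -16 kcal/mol in free energy for this step. For steps of this kind ωB97M-V/def2-TZVP puts the barrier about 5 kcal/mol higher than PBE0-D3(BJ)/def2-SVP does.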